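First reaction: `C[CH:3]=[CH2:5].C[CH2:8][C:7]1(N)C[NH:1]1>>C[CH:3]([CH3:5])[NH:1]C/[C:7](N)=[CH:8]/C`. Second reaction: `C/[CH:11]=[CH:6]\N.C=[CH:4][NH2:13]>>C=[CH:4][CH:11](C)[CH:6](N)[NH2:13]`. Propene with an amino-substituted aziridine, and an aminopropene with vinylamine: how close do their barriers stand in electronic energy, and how far apart and in which order do they stand in free energy?

Structures come before anything else, and I want to go through the drawings atom by atom.

Propene carries its double bond between C3 and C5. C3 bears the methyl group and C5 is the bare methylene end. Its partner is a three-membered ring made of C7, a methylene carbon and N1, and N1 carries a hydrogen. C7 holds two substituents on top of its ring bonds: an amino group and an ethyl group. The ethyl group is joined to C7 through C8, and C8 holds H8, a further hydrogen and the terminal methyl group.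

Now the changes. H8 goes from C8 over to the methylene end of propene: C8-H8 breaks and C5-H8 forms. The other end of the propene double bond goes to the ring nitrogen: C3-N1 forms. The ring opens at the bond between the nitrogen and the substituted carbon: N1-C7 breaks. C3-C5 drops to a single bond, and C7-C8 rises to a double bond. That makes two bonds that form and two that break. The reacting atoms form a ring of six atoms at the transition state, running C3, C5, H8, C8, C7, N1.

What is there at the end that was not there at the start? The three-membered ring is gone, and the chain is open. N1 keeps its hydrogen and now bears an isopropyl group, built from C3, C5 and the old methyl group of propene. Its other substituent is the methylene carbon, which links it to C7. C7 keeps the amino group and sits in a double bond to C8, and C8 still carries the terminal methyl group.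

On to the aminopropene. Its double bond lies between C6 and C11: C6 bears the amino group, C11 the methyl group. In vinylamine, C4 carries the amino nitrogen N13 and a double bond to a methylene end. The nitrogen of vinylamine goes to one end of the aminopropene double bond and C4 goes to the other: C6-N13 forms and C11-C4 forms. N13-C4 breaks, and C6-C11 drops to a single bond. Two bonds form here and one breaks. The reacting atoms form a ring of four atoms at the transition state, running C4, C11, C6, N13.

At the end, C6 holds two amino groups, the old one and N13. C11 holds the methyl group and a vinyl group, and that vinyl group is the rest of vinylamine, with C4 still double-bonded to its methylene end. No ring appears on either side of this drawing, and no hydrogen in it carries a label.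

Now the two drawings next to each other. In both, a carbon-carbon double bond of one partner drops to a single bond, a carbon-nitrogen bond of the other partner breaks, and that nitrogen ends up on one end of the former double bond. The other end of that double bond takes a hydrogen in the first reaction and a vinyl carbon in the second. The first reaction opens a ring, and the second has none to open. The first has one carbon-carbon double bond on each side, in a new place at the end. The second goes from two such bonds to one. Amino groups sit on both partners of the second reaction and on the ring partner of the first, where the ring nitrogen joins them.

Read side by side, the two drawings part at the hydrogen that travels: one or more of the bonds that form or break in the first reaction end at a hydrogen atom, in the second reaction none does; both start from two molecules and end as one; the two are paired because their electronic barriers lie within 5.0 kcal/mol, their heavy atoms within three, they share no molecule and are not of one class.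

The level is ωB97M-V/def2-TZVP on geometries from B3LYP-D3(BJ)/def2-SVP in the gas phase throughout; each barrier is counted from the separated molecules. A frequency calculation at B3LYP-D3(BJ)/def2-SVP gives the zero-point and thermal terms; the temperature is 298.15 K.

For the first reaction, in kcal/mol: 58.8 in electronic energy, 57.1 with zero-point energy, 56.6 as an enthalpy, 69.2 as a free energy (harmonic, 1 atm), 67.6 as a free energy (low modes after Grimme, 1 M).

For the second reaction, in kcal/mol: 58.6 in electronic energy, 59.7 with zero-point energy, 58.5 as an enthalpy, 72.5 as a free energy (harmonic, 1 atm), 70.7 as a free energy (low modes after Grimme, 1 M).

Moving the standard state from 1 atm to 1 M lowers both free-energy barriers by 1.9 kcal/mol at 298.15 K (RT ln 24.46): in each reaction two molecules become one saddle point. The low modes' treatment after Grimme moves the first reaction's barrier by +0.3 and the second's by +0.1 kcal/mol in the last step, apart from the standard state.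

The two barriers, within 1.0 kcal/mol of each other in electronic energy, lie 3.1 kcal/mol apart in free energy (low modes after Grimme, 1 M), the second reaction's the higher. Zero-point energy gives -2.8, the step to enthalpy +0.7, the step to free energy -1.4 and the last step +0.2 kcal/mol to the first reaction's barrier less the second's: in sum -3.3 kcal/mol, from +0.2 kcal/mol in electronic energy to -3.1 kcal/mol in free energy (low modes after Grimme, 1 M); a plus raises the first reaction's barrier against the second's. The largest of the four parts is that of zero-point energy; that step leads in 57 of every 100 pairs of this kind (a hydrogen at the changing bonds in one reaction alone; both from two molecules to one) chosen as this one is, computed alike, in which one step leads at all; what zero-point energy gives, the step to enthalpy takes back in part. Adding zero-point energy moves the first reaction's barrier by -1.7 and the second reaction's by +1.1 kcal/mol: the first reaction's step is the lower.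

On the ring partner as drawn, C8-H8 sits in the ethyl group, on the methylene carbon bonded to ring carbon C7.

Before anything changes the first reaction has sixteen bonds to hydrogen as drawn, the second twelve. The first reaction has sixteen modes above 2,500 cm-1 in the two separate molecules and fifteen at the saddle point; the second has twelve and twelve; in both the first count equals the number of bonds to hydrogen atoms; C8-H8, the one bond to hydrogen that breaks in the first reaction, stands beside one such mode that is missing at its saddle point; the second reaction has no bond to hydrogen that breaks and keeps every such mode. Of the two zero-point steps the modes above 2,500 cm-1 give -4.5 in the first reaction and -0.8 kcal/mol in the second, the lower in the first reaction; all other modes together give +2.8 in the first and +1.9 kcal/mol in the second. As in 67 of 100 pairs of this kind, the reaction with a hydrogen among the atoms whose bonds form or break has the lower zero-point step; this share is counted over all pairs of the kind, and asks only which zero-point step is the lower. The modes above 2,500 cm-1 are the stretches of the bonds to hydrogen; in the first reaction the hydrogen whose bond breaks has no such stretch at the saddle point, and that stretch's zero-point energy comes off the barrier; the modes above 2,500 cm-1 put 3.7 kcal/mol between the two zero-point steps, and all other modes together close 0.9 kcal/mol of that gap again.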